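`O=[N+]([O-])c1ccc(/[CH:6]=[CH:1]\[CH2:7][SiH3:4])cc1`

Si4-C6 has to be made and Si4-C7 has to be broken: the silyl group leaves C7 and ends up on C6. The whole change, as drawn, is `O=[N+]([O-])c1ccc(/[CH:6]=[CH:1]\[CH2:7][SiH3:4])cc1>>O=[N+]([O-])c1ccc([C@@H:6]([CH:1]=[CH2:7])[SiH3:4])cc1`.

The starting material is `O=[N+]([O-])c1ccc(/[CH:6]=[CH:1]\[CH2:7][SiH3:4])cc1`, one neutral molecule acting alone. Nothing comes in from outside and nothing is thrown off, so the product is an isomer of it. Walk along the chain from the benzene ring and the atoms come in this order: C6, C1, C7, then Si4. C6 carries the ring and one hydrogen. C1 carries one hydrogen. The double bond of the starting material lies between these two carbons, and it is drawn cis, with the ring on C6 and the methylene carbon C7 on the same side. C7 is that methylene, with its two hydrogens, and it links C1 to silicon. Si4 carries three hydrogens and no other group. On the far side of the ring, para to the chain, sits a nitro group.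

As silicon travels, the carbon chain rearranges its double bond: C7-C1 rises to a double bond and C1-C6 drops to a single bond. The three carbons stay joined in the same order throughout.

The product is `[CH2:7]=[CH:1][C@@H:6]([SiH3:4])c1ccc([N+](=O)[O-])cc1`. C7 is now the methylene end of a vinyl group, and C1 is the inner carbon of that group. C6 is a saturated carbon with four different groups on it: hydrogen, the nitrophenyl ring, the vinyl group and the silyl group with its three hydrogens. That makes it a stereocentre, drawn here as one of its two mirror forms. The nitro group and the ring come through unchanged.

This reaction's class has a card, which rests on 33 reactions of our own computing; each is, as drawn, a 1,3-silyl shift of an allylsilane, and has a path that joins its two ends; all of them start from an (E)- or (Z)-3-substituted allylsilane with three hydrogens on silicon, an (E)-3-substituted allyldimethylsilane, or an (E)-crotylsilane with two hydrogens and an aryl or tert-butyl group on silicon; of this reaction the same holds, and the card was counted without it. A barrier counts from the minimum at the reactant end of the path; all energies are electronic, at ωB97M-V/def2-TZVP//B3LYP-D3(BJ)/def2-SVP in the gas phase. The card's barriers have a median of 47.1 kcal/mol, which is the card's estimate for this reaction; eight of ten lie between 45.4 kcal/mol and 49.9 kcal/mol. The card's test on itself: each member is left out in turn and given the median of the others; the mean absolute error is 1.8 kcal/mol, and 76% of the estimates lie within two kcal/mol. Computed for this reaction itself, the barrier is 46.7 kcal/mol. That lies inside the span of the card's middle eight tenths. The estimate missed by 0.4 kcal/mol, too high; that is smaller than the card's mean error of 1.8 kcal/mol. At the saddle point, for Si4-C6 eight of ten of the card's reactions have 2.29 Å to 2.40 Å; their median, the estimate, is 2.36 Å, and the calculation gives 2.41 Å, 0.05 Å from it; for Si4-C7 eight of ten of the card's reactions have 2.33 Å to 2.49 Å; their median, the estimate, is 2.37 Å, and the calculation gives 2.44 Å, 0.07 Å from it. By how far its bonds have changed, this is a central transition state.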